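How does a single molecule hand over a hydroxyl group and shed a carbon fragment in one step, through a ring of only four atoms? Let us read it off the drawing, `C=[C:3]([OH:1])[C@H:6](C)[C:4](N)=O>>C=[C:3]=[CH:6]C.N[C:4](=O)[OH:1]`.

Look at the reactant, `C=[C:3]([OH:1])[C@H:6](C)[C:4](N)=O`. C3 is the enol carbon: it carries the hydroxyl oxygen O1 and a terminal methylene group. Its neighbour C6 carries a methyl group, a hydrogen and the amide carbon C4. Now look at the products, `C=[C:3]=[CH:6]C` and `N[C:4](=O)[OH:1]`. What has to change? O1 is bonded to C4 in the product, so C4-O1 forms. The amide carbon is gone from C6, so C6-C4 breaks. The oxygen is gone from the enol carbon, so C3-O1 breaks. And C6-C3, drawn single in the reactant, rises to a double bond in the allene. Count the atoms involved: O1, C3, C6, C4. You have a ring of four atoms, and the hydrogen on O1 stays where it is.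

That leaves you with questions. How long are the three forming and breaking bonds at the saddle point? Which of the two breaking bonds has given up more of itself there? And how high is the barrier for such a tight ring?

Take the geometry to begin with. The calculation gives C4-O1 at 1.64 Å and C6-C4 at 1.91 Å and C3-O1 at 1.99 Å at the transition state.

Now turn to the bond orders. You need to know what they mean here: the charges are IAO charges and the bond orders are of Wiberg's kind, in the IAO basis, at B3LYP-D3(BJ)/def2-SVP on the data set's geometries. For the two breaking bonds, the calculation finds that the bond order of C3-O1 at the transition state, 0.33, is smaller than that of C6-C4, 0.47. Measured against each bond's own change, C3-O1 has made 69% of its change in bond order at the transition state, and C6-C4 has made 49% of its change in bond order. On these two, then: C3-O1 is further along than C6-C4 at the transition state. What about the new bond? The calculation finds that C4-O1 has made 59% of its change in bond order at the transition state. And the bond that gains double-bond character? The calculation gives a C6-C3 bond order of 1.33.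

Does the saddle point look like the reactant or like the products? By the calculation, on average the three forming and breaking bonds stand at 59% of their change in bond order at the transition state, and the saddle point is central.

Where does the charge sit in the four-membered ring? The calculation puts -0.56 e on O1 at the transition state and 0.54 e on C4.

Now the energies, and a word on conventions: the level is B3LYP-D3/TZVP in the gas phase and the energies are given in electronic energy, unless something else is named; a barrier is counted from the reactant as the data set optimised it on its own. The energies are the RGD1 data set's own, at B3LYP-D3/TZVP; the set assigned the saddle point to this reaction with a trained classifier and reports no path followed from it at a DFT level; bond orders and charges are ours, at B3LYP-D3(BJ)/def2-SVP on the data set's geometries.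

How high is the climb? The calculation gives a barrier of 83.5 kcal/mol in electronic energy at B3LYP-D3/TZVP in the gas phase (above the reactant as the data set optimised it on its own). How do the two sides compare? The calculation gives a reaction energy of 29.9 kcal/mol in electronic energy at B3LYP-D3/TZVP in the gas phase (between the molecules of the two sides, each as the data set optimised it on its own). And the way back, allene plus carbamic acid closing the same ring? For that the calculation gives a reverse barrier of 53.6 kcal/mol in electronic energy at B3LYP-D3/TZVP in the gas phase (above the separate products, each as the data set optimised it on its own).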